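Two molecules stand at the reactant end of the path. One is `CC(=O)/[CH:7]=[N+:4](/C)[O-:5]`. Its C7 carries an acetyl group and one hydrogen and is double-bonded to N4; N4 also carries a methyl group and O5, with a formal plus charge on N4 and a formal minus charge on O5. The other is `c1cncc(C[C:1]#[CH:8])c1`. Its triple bond joins C1 and C8: C8 carries one hydrogen, and C1 carries a methylene group that links it to a pyridine ring. The whole change, as drawn, is `CC(=O)/[CH:7]=[N+:4](/C)[O-:5].c1cncc(C[C:1]#[CH:8])c1>>CC(=O)[C@@H:7]1[N:4](C)[O:5][CH:8]=[C:1]1Cc1cccnc1`. The step drawn here, read from left to right, is a 1,3-dipolar cycloaddition of a nitrone to an alkyne.

Now read the right-hand side atom by atom. C7 is joined to C1 and O5 is joined to C8, so a ring of five atoms closes: C7, N4, O5, C8, C1. Two bonds form, C7-C1 and O5-C8. C7-N4 drops to a single bond, and N4 and O5 carry no formal charge in the drawn ring. C1 and C8 are joined by a double bond there. For a synthetic chemist, the open matters are how high the climb is, where its top lies and how the two new bonds share the work.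

Numbers need a convention. What follows is electronic energy at B3LYP-D3(BJ)/def2-SVP in the gas phase, with each barrier counted from the complex of the two partners, wherever nothing else is named. Likewise, by bond order is meant the Wiberg bond order in the IAO basis, by charge the IAO charge.

The atoms to watch are C7 and C1 on one side and O5 and C8 on the other. 1% into the stretch of the path in which the bonds change, the electronic energy at B3LYP-D3(BJ)/def2-SVP in the gas phase stands at 7.6 kcal/mol above the complex of the two partners; C7-C1 is 2.73 Å long (bond order 0.05), O5-C8 is 2.43 Å long (0.07).

Where along this stretch does the top of the climb lie? The transition state lies at 42% of the stretch of the path in which the bonds change.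

How high is that top? The calculation gives an 18.0 kcal/mol barrier above the complex of the two partners, in electronic energy at B3LYP-D3(BJ)/def2-SVP in the gas phase. Beside it stands a 20.4 kcal/mol barrier above the complex of the two partners, in electronic energy at ωB97M-V/def2-TZVP//B3LYP-D3(BJ)/def2-SVP in the gas phase.

How far have C7-C1 and O5-C8 come at that top? At the transition state the two forming bonds stand, on average, at 33% of their change in bond order; under 40% counts as early and over 60% as late, so it is early; the per cent of the stretch measures something else, the place on the way.

Do C7-C1 and O5-C8 change together, or one after the other? Along the path O5-C8 and C7-C1 change together.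

Past the top, read C7-C1 and O5-C8 once again. 51% into the stretch of the path in which the bonds change, the electronic energy at B3LYP-D3(BJ)/def2-SVP in the gas phase stands at 16.8 kcal/mol above the complex of the two partners; C7-C1 is 2.15 Å long (bond order 0.42), O5-C8 is 1.91 Å long (0.50).

At 51% of that stretch the path is not yet at its end: the energy there lies 54.4 kcal/mol above the minimum at the product end of the path. The step as drawn has a reaction energy that comes to -37.6 kcal/mol between the minima at the two ends of the path, in electronic energy at B3LYP-D3(BJ)/def2-SVP in the gas phase.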